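`Brc1ccc(/[CH:7]=[CH:5]/[CH2:6][B:2]2OCCO2)cc1>>Brc1ccc([C@H:7]([CH:5]=[CH2:6])[B:2]2OCCO2)cc1`

`Clc1ccc(/[CH:7]=[CH:5]/[CH2:6][B:2]2OCCO2)cc1>>Clc1ccc([C@H:7]([CH:5]=[CH2:6])[B:2]2OCCO2)cc1`

Each of the two reactions drawn here, read from left to right, is a 1,3-borotropic shift of an allylboron compound.

One atom separates the two reactants: the 4-bromophenyl member carries bromine on its benzene ring, and the 4-chlorophenyl member carries chlorine at that same ring position. In both members, the ring carbon para to the halogen is bonded to C7, so the group on C7 is the halogen-bearing aryl ring. The halogen stands on a ring carbon that neither gains nor loses a bond, and that carbon lies four bonds from C7. C7 is joined by a double bond to C5, and C5 is joined by a single bond to the methylene carbon C6. C7 and C5 each carry one hydrogen. C6 bears B2, a three-coordinate boron atom in a five-membered ring of boron, two oxygen atoms and two carbon atoms. In both reactions, the B2-C7 bond forms and the B2-C6 bond breaks. C5-C7 drops to a single bond, and C6-C5 rises to a double bond. None of the bonds in the five-membered ring forms or breaks. Each product is an isomer of its reactant. In it, C7 bears the aryl ring, B2, one hydrogen and C5, and is drawn as a stereocentre of one defined configuration. C5 and C6 make up a terminal vinyl group, with C6 as its methylene end.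

No lower barrier is named where the two lie within 1.0 kcal/mol; the level B3LYP-D3(BJ)/def2-SVP and the gas phase apply to every barrier here; each structure is optimised at B3LYP-D3(BJ)/def2-SVP, and the harmonic frequencies are computed on it at the same level; the two barriers have the same kind of zero: the reactant at its lowest located minimum; the free energies are for 298.15 K, each molecule taken as an ideal gas at 1 atm.

In electronic energy, the 4-bromophenyl member has a barrier of 42.0 kcal/mol and the 4-chlorophenyl member one of 42.0 kcal/mol, alike to the tenth and so too close to call.

In free energy the barrier is 44.1 kcal/mol for the 4-bromophenyl member and 45.4 kcal/mol for the 4-chlorophenyl member; the 4-bromophenyl member's is the lower by 1.3 kcal/mol.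

Between electronic energy and free energy the two barriers move by +2.1 kcal/mol (the 4-bromophenyl member) and +3.4 kcal/mol (the 4-chlorophenyl member); the 4-chlorophenyl member's barrier less the 4-bromophenyl member's makes a gap of 0.0 kcal/mol before the change and of +1.3 kcal/mol after, a move of 1.3 kcal/mol.

Over 90 counted pairs, made of 91 reactions of this class, a barrier's move has a median size of 2.5 kcal/mol, a gap's move one of 0.6 kcal/mol, and eight of ten gaps move by no more than 1.0 kcal/mol; 56 of the pairs have a gap that is called in electronic energy: in free energy the order is kept in 52 of these, turned round in none and too close to call in 4; the count takes in this pair too.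

For a further pair of this class, the gap in electronic energy stands for the gap in free energy, give or take 1.0 kcal/mol in eight cases of ten; the barriers themselves move at least twice as far: 2.5 kcal/mol in the median against 0.6 kcal/mol; none of these numbers says how accurate the harmonic treatment is.

The gap of this pair moves by 1.3 kcal/mol, which lies beyond the 1.0 kcal/mol that covers eight cases of ten; the order of the two is too close to call in electronic energy and called in free energy, with the 4-bromophenyl member the lower.

How often such an estimate holds was counted on some computed cases of the class; for further cases it may hold less often.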